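In `C[BH-:8](C)[N+:4](c1ccccc1)=[CH2:6]>>C[B:8](C)[N:4](c1ccccc1)[CH3:6]`, the bond to be made is H8-C6 and the bond to be broken is B8-H8. The step drawn here, read from left to right, is a hydride shift from boron to carbon in the Lewis adduct of a borane and an imine. The step starts from the Lewis adduct of the borane and the imine, and the B-N bond stays; the saddle point and the path are computed here for that adduct alone, in the gas phase. The left side is one molecule, `[CH2:6]=[N+:4]([BH-:8](C)C)c1ccccc1`: B8 carries a formal negative charge, N4 a formal positive one, and the molecule as a whole is neutral. B8 has four bonds, among them B8-H8, and two of its substituents are methyl groups. H8 is the one hydrogen on boron, and the right side has none there. N4 bears a phenyl ring and is tied to C6 by a double bond. C6 is a methylene end with two hydrogens. The right side is again one molecule, `C[B:8](C)[N:4]([CH3:6])c1ccccc1`, an aminoborane with no formal charge on any atom. There the former H8 stands on C6 through the new H8-C6 bond, and C6 has become a methyl group on N4. C6-N4 drops to a single bond. B8-H8 is lost, and B8 has three bonds on the right side. B8 and C6 are both attached to N4 and share no bond with each other on either side, so H8 changes partner across that nitrogen, from one of its neighbours to another. The level is B3LYP-D3(BJ)/def2-SVP in the gas phase, for geometries and harmonic frequencies too; throughout this class one molecule becomes another; each reaction energy is the difference between the reactant and the product, each at its lowest located minimum: what the product side has, less what the reactant side has. In electronic energy the reaction energy is -37.1 kcal/mol, with zero-point energy -36.1 kcal/mol: this step's correction comes to +1.0 kcal/mol. Every vibration keeps some energy even at absolute zero, its zero-point energy; as many molecules leave as entered, and what changes is how stiff the vibrations are. Whatever the class, over 14,077 computed steps in which one molecule becomes another, the largest with 26 non-hydrogen atoms, the middle one of the corrections is 0.0 kcal/mol; four in five stay between -0.9 kcal/mol and +1.8 kcal/mol; for any such step of a class not counted here the electronic reaction energy stands as the estimate; margin 1.8 kcal/mol. In this class by itself 90 steps are counted: a median correction of +1.8 kcal/mol, with four in five from +1.1 kcal/mol to +2.8 kcal/mol; this step's own correction lies under that range. The finer rule puts the reaction energy with zero-point energy of a further step of the class at its electronic reaction energy plus 1.8 kcal/mol, margin 1.0 kcal/mol, as far as that range reaches from the median; it is the correction's spread that the margin measures: how accurate the reaction energy is at this level is another matter. Worked on this step, the rule by the count of molecules keeps -37.1 kcal/mol; computed: -36.1 kcal/mol; 1.0 kcal/mol apart, inside the count's margin of 1.8 kcal/mol. With the class known, -37.1 kcal/mol plus 1.8 kcal/mol comes to -35.3 kcal/mol, which leaves 0.8 kcal/mol to the computed -36.1 kcal/mol, inside the class's margin of 1.0 kcal/mol; of the two the class's rule lands nearer; since the class's margin is the longer side of the class's range, a step beyond the end nearer the median can still lie inside that margin.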